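Start with what the drawing tells you, and keep the whole reaction in front of you: `C/[CH:7]=[N+:2](/C)[O-:4].C[C:9](C1OCCO1)=[CH2:5]>>C[C@H:7]1[N:2](C)[O:4][C@:9](C)(C2OCCO2)[CH2:5]1`. What sits on the reacting atoms? C7 carries a methyl group and one hydrogen, and it is doubly bonded to N2. N2 carries a second methyl group and the positive charge, and O4, bound to N2, carries the negative charge. In the other partner, C5 is a methylene end with two hydrogens. C9, at the other end of that double bond, carries a methyl group and a ring attached through the carbon that stands between two oxygen atoms.

As drawn, from left to right, this step is a 1,3-dipolar cycloaddition of a nitrone to an alkene.

Now count what has to change. Two bonds form, C7-C5 and O4-C9, and they close a new ring made of C7, N2, O4, C9 and C5. In the drawn product, C7-N2 drops to a single bond and C5-C9 drops to a single bond. You can read more off that drawing: N2 is still bonded to O4, the formal charges on N2 and O4 are gone, and C9 is bonded to O4, C5, its methyl group and the ring with the two oxygens.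

Two conventions come next. Unless something else is named, an energy here is an electronic energy at B3LYP-D3(BJ)/def2-SVP in the gas phase and a barrier is counted from the complex of the two partners. Bond orders are Wiberg bond orders in the IAO basis.

The calculation follows the exo path, and at the transition state the reacting atoms form a ring of five atoms. The path has a single stage. Where does the transition state lie? 48% of the stretch of the path in which the bonds change lies before the transition state. Turn to C7-C5 and O4-C9 at that point, the two bonds you counted on the drawing. 48% of the way along the stretch of the path in which the bonds change, the electronic energy at B3LYP-D3(BJ)/def2-SVP in the gas phase lies 16.9 kcal/mol above the complex of the two partners; C7-C5 measures 2.14 Å (bond order 0.42), O4-C9 measures 2.14 Å (0.32).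

How high is that climb? The climb comes out as a barrier of 16.9 kcal/mol at B3LYP-D3(BJ)/def2-SVP in the gas phase, in electronic energy, above the complex of the two partners. Beside it stands a barrier of 20.6 kcal/mol at ωB97M-V/def2-TZVP//B3LYP-D3(BJ)/def2-SVP in the gas phase, in electronic energy, above the complex of the two partners.

How far have the two forming bonds come at the transition state? The two forming bonds have made 39% of their change in bond order at the transition state, on average: by that measure (under 40% early, over 60% late) it is early; where it lies on the way, in per cent of the stretch, is another measure.

Then go on along the path and look again at C7-C5 and O4-C9. 96% of the way along the stretch of the path in which the bonds change, the electronic energy at B3LYP-D3(BJ)/def2-SVP in the gas phase lies 10.3 kcal/mol below the complex of the two partners; C7-C5 measures 1.59 Å (bond order 0.95), O4-C9 measures 1.63 Å (0.81). The point at 96% of that stretch is not the path's end: its energy stands 9.4 kcal/mol above the minimum at the product end of the path. For the whole step the calculation gives a -19.7 kcal/mol reaction energy at B3LYP-D3(BJ)/def2-SVP in the gas phase, in electronic energy, between the minima at the two ends of the path.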